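`FC(F)[CH2:8][OH:6].CC[N:2]=[C:9](C)C>>FC(F)[CH:8]=[O:6].CC[NH:2][CH:9](C)C`

`FC(F)[CH2:8][OH:6].C[C:9](C)=[N:2]c1ccc(Br)cc1>>FC(F)[CH:8]=[O:6].C[CH:9](C)[NH:2]c1ccc(Br)cc1`

As drawn, from left to right, either reaction is an uncatalysed transfer of two hydrogens from an alcohol to an imine.

Same in both: the alcohol `[OH:6][CH2:8]C(F)F` and every bond change at the reacting atoms. In the alcohol, C8 carries O6, H8, a second hydrogen and a difluoromethyl group, and O6 carries H6. Each imine has a double bond between N2 and C9, and C9 carries two methyl groups. Two bonds break, H8-C8 and O6-H6. Two bonds form, H8-C9 and H6-N2. Bookkeeping: H8 ends up on C9, H6 ends up on N2. C8-O6 rises to a double bond and C9-N2 drops to a single bond.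

The one change is the group on N2: an ethyl group in the ethyl member, a 4-bromophenyl group in the 4-bromophenyl member. Note the position: the group stands directly on N2, a reacting atom and one end of the new bond H6-N2. In the 4-bromophenyl member, a ring carbon is bonded to N2 and the bromine stands on the ring carbon opposite it. No bond inside either group forms or breaks.

Products: the aldehyde `[O:6]=[CH:8]C(F)F` for both members, plus a secondary amine, `CC[NH:2][CH:9](C)C` for the ethyl member and `C[CH:9](C)[NH:2]c1ccc(Br)cc1` for the 4-bromophenyl member. In each amine, N2 holds the former H6, and C9 holds the former H8 beside its two methyl groups.

Gaps of 1.0 kcal/mol or less are left uncalled; electronic energy and the level B3LYP-D3(BJ)/def2-SVP apply to every barrier here; no structure is optimised anew in the solvent model: the geometries are the gas-phase ones; a barrier means, for both members, the height above the separated molecules.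

In the gas phase the calculation gives 13.3 kcal/mol for the ethyl member and 16.2 kcal/mol for the 4-bromophenyl member, a gap of 2.9 kcal/mol with the ethyl member as the lower.

The ethyl member's barrier stands at 14.3 kcal/mol and the 4-bromophenyl member's at 17.2 kcal/mol in a conductor-like polarizable continuum model of toluene, a gap of 2.9 kcal/mol with the ethyl member as the lower.

The barriers move by +1.0 kcal/mol for the ethyl member and by +1.0 kcal/mol for the 4-bromophenyl member between the gas phase and the conductor-like model of toluene: taken as the 4-bromophenyl member's barrier less the ethyl member's, the gap is +2.9 kcal/mol before the change and after, the same to the tenth.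

With 192 pairs of 189 reactions of this class counted, the median size of a barrier's move is 0.8 kcal/mol, that of a gap's move 0.2 kcal/mol; 0.4 kcal/mol or less is the move of eight gaps in ten; 103 of the pairs have a gap that is called in the gas phase: in the conductor-like model of toluene the order is kept in 88 of these, turned round in none and too close to call in 15; the class's count takes in this pair too.

Should a further pair of this class come up, what the gap is in the gas phase serves as the estimate in the conductor-like model of toluene, and eight of ten stay within 0.4 kcal/mol of that; a single barrier is another matter: its median move, 0.8 kcal/mol, is at least twice the gap's, 0.2 kcal/mol; the 0.4 kcal/mol comes from the spread of the gaps' moves and says nothing of the error of the continuum model.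

The gap of this pair moves by 0.0 kcal/mol, which lies within the 0.4 kcal/mol that covers eight cases of ten; the order of the two holds, with the ethyl member the lower in the gas phase as in the conductor-like model of toluene.

How often such an estimate holds was counted on some computed cases of the class; for further cases it may hold less often.

The gas-phase barriers are better taken from ωB97M-V/def2-TZVP, which on the same geometries gives 25.0 kcal/mol for the ethyl member and 28.7 kcal/mol for the 4-bromophenyl member.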